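Let us begin at the board with the groups on the atoms that react in `CCC[N-:8]/[N+:3](C)=[N:6]/C.C[C:7]#[CH:5]>>CCC[N:8]1[N:3](C)[N:6](C)[C:7](C)=[CH:5]1`. N8 carries a propyl group and the formal negative charge. N3, in the middle of the three nitrogens, carries a methyl group and the formal positive charge, and N6, at the other end of the chain, carries a methyl group of its own. On the alkyne, C7 bears a methyl group and C5 bears a hydrogen. Reading across to the product, we see N6 bonded to C7 and N8 bonded to C5. The methyl-bearing carbon therefore ends up beside the methyl-bearing nitrogen, and the carbon with the hydrogen ends up beside the nitrogen with the propyl group.

The step drawn here, read from left to right, is a 1,3-dipolar cycloaddition of an azimine to an alkyne.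

Two bonds form, N6-C7 and N8-C5. N6-N3 drops to a single bond, and C7-C5, drawn as a triple bond on the left, stands as a double bond on the right. The formal charges are gone from the product as drawn.

At the saddle point the reacting atoms form a ring of five atoms. That saddle point and the minima on both sides were optimised at B3LYP-D3(BJ)/def2-SVP, and every other level we look at today is a single point on those structures. So we have open questions. How high is the barrier, how much energy comes free across the step, and how far do those numbers differ from level to level?

What follows is electronic energy at B3LYP-D3(BJ)/def2-SVP in the gas phase, with each barrier counted from the separated molecules, wherever nothing else is named.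

For the level of the geometry we write down a barrier of 23.4 kcal/mol at B3LYP-D3(BJ)/def2-SVP in the gas phase, in electronic energy, above the separated molecules. Beside it goes a reaction energy of -52.3 kcal/mol at B3LYP-D3(BJ)/def2-SVP in the gas phase, in electronic energy, between the separate, relaxed molecules of the two sides.

Now we keep the structures and change the level. The next line on the board carries a barrier of 24.7 kcal/mol at M06-2X/6-31G(d)//B3LYP-D3(BJ)/def2-SVP in the gas phase, in electronic energy, above the separated molecules. Under it we write a reaction energy of -56.4 kcal/mol at M06-2X/6-31G(d)//B3LYP-D3(BJ)/def2-SVP in the gas phase, in electronic energy, between the separate, relaxed molecules of the two sides. With B3LYP-D3(BJ)/def2-SVP as the reference, M06-2X/6-31G(d)//B3LYP-D3(BJ)/def2-SVP gives a barrier, counted from the separated molecules, that is 1.3 kcal/mol higher, in electronic energy in the gas phase.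

One name remains on our list. Its line on the board carries a barrier of 29.4 kcal/mol at ωB97X-D/def2-TZVP//B3LYP-D3(BJ)/def2-SVP in the gas phase, in electronic energy, above the separated molecules. For the two sides of the step we add a reaction energy of -51.1 kcal/mol at ωB97X-D/def2-TZVP//B3LYP-D3(BJ)/def2-SVP in the gas phase, in electronic energy, between the separate, relaxed molecules of the two sides. With B3LYP-D3(BJ)/def2-SVP as the reference, ωB97X-D/def2-TZVP//B3LYP-D3(BJ)/def2-SVP gives a barrier, counted from the separated molecules, that is 6.0 kcal/mol higher, in electronic energy in the gas phase.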